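The case under discussion is `O[C@@H](CO[CH:3]=[O:2])[CH3:6]>>O[C@H]1CO[C@H:3]([OH:2])[CH2:6]1`, in which an open-chain formate ester becomes a five-membered cyclic hemiacetal in one step. Unless something else is named, an energy here is an enthalpy at ωB97X-D3/def2-TZVP in the gas phase, and a barrier is counted from the reactant as the data set optimised it. The energies at ωB97X-D3/def2-TZVP are those of the data set of Grambow, Pattanaik and Green; the set checked that the motion of the imaginary mode fits the bonds that change and reports no path followed down from the saddle point; bond orders, charges and any energy named at B3LYP-D3(BJ)/def2-SVP are ours, on the data set's geometries. How high is the barrier of this step, and which of C6-H6 and C6-C3 is further along at the transition state?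

The solution begins with the drawn structures. In the reactant `O[C@@H](CO[CH:3]=[O:2])[CH3:6]`, C6 is a methyl carbon on the carbinol carbon, and C3 is the formyl carbon, bound to the ester oxygen and doubly bound to O2. In the product `O[C@H]1CO[C@H:3]([OH:2])[CH2:6]1`, C6 is a ring methylene bonded to C3, and O2 carries the former H6 as a hydroxyl group. Two bonds are therefore new: C6-C3 forms, which closes the ring, and O2-H6 forms. One is given up: C6-H6 breaks. The carbonyl bond C3-O2 drops to a single bond. The four reacting atoms C6, H6, O2 and C3 make up a four-membered ring at the saddle point.

What does this ring look like? The optimised saddle point shows 1.98 Å for C6-C3 and 1.28 Å for O2-H6 and 1.39 Å for C6-H6 at the transition state. For reference, the calculation gives a C6-H6 distance of 1.09 Å in the reactant as the data set optimised it, and a C6-C3 distance of 1.53 Å in the product as the data set optimised it. The motion that belongs to this geometry has a single imaginary frequency of 2161i cm-1.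

How far has each bond come? A scale is needed here: bond orders are Wiberg bond orders in the IAO basis and charges are IAO charges, at B3LYP-D3(BJ)/def2-SVP on the data set's geometries. On the bond that is given up, C6-H6 stands at 70% of its change in bond order at the transition state. On the ring-closing bond, C6-C3 stands at 42% of its change in bond order. The comparison asked for is then direct: at the transition state, C6-C3 is less advanced than C6-H6. The carbonyl bond appears as C3-O2 with a bond order of 1.17 at the transition state. Where does the saddle point stand overall? The calculation finds that on average the three forming and breaking bonds stand at 49% of their change in bond order, and this is a central transition state.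

How is the hydrogen described while it sits between carbon and oxygen? The calculation gives H6 with a charge of 0.13 e in the reactant as the data set optimised it, against H6 with a charge of 0.36 e at the transition state.

What remains is the height of the saddle point. The calculation gives a barrier of 86.9 kcal/mol in enthalpy at ωB97X-D3/def2-TZVP in the gas phase (above the reactant as the data set optimised it). For the balance between the two sides it gives a reaction energy of 10.0 kcal/mol in enthalpy at ωB97X-D3/def2-TZVP in the gas phase (between the two sides as the data set optimised them). The ring opening of the hemiacetal faces a reverse barrier of 76.9 kcal/mol in enthalpy at ωB97X-D3/def2-TZVP in the gas phase (above the product as the data set optimised it).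

Answer: a barrier of 86.9 kcal/mol in enthalpy at ωB97X-D3/def2-TZVP in the gas phase (above the reactant as the data set optimised it); C6-H6 further along than C6-C3 at the transition state.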